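In `CC[C:8]#[N+:7][S-:3].CC(C)(C)[C:2]#[CH:1]>>CC[c:8]1[n:7][s:3][c:2](C(C)(C)C)[cH:1]1`, which bonds have to change, and how high is the barrier of the step?

Two bonds have to be made, C8-C1 and S3-C2. No link has to be broken outright: the atoms joined in the reactants all stay joined in the product. What changes in the old links is their order. C8-N7 and C1-C2 are drawn as triple bonds in the reactants and as ring bonds in the product.

Take each reactant in turn. `CC[C:8]#[N+:7][S-:3]` is a chain of three atoms: C8 carries the ethyl group, N7 carries a formal plus charge, and S3 at the other end carries a formal minus charge and nothing else. The other reactant, `[CH:1]#[C:2]C(C)(C)C`, has a carbon-carbon triple bond with two different ends: C1 carries the one hydrogen, and C2 carries the tert-butyl group.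

Now look at the ends. The chain offers C8 and S3, the alkyne offers C1 and C2, and the reaction as drawn pairs C8 with C1 and S3 with C2. The tert-butyl group therefore stands on the ring carbon bonded to sulfur, and the ethyl group stands on the ring carbon bonded to nitrogen. C1, with its hydrogen, ends up between C8 and C2. Walk around the product `CC[c:8]1[cH:1][c:2](C(C)(C)C)[s:3][n:7]1` and you pass S3, N7, C8, C1 and C2, and C2 is bonded back to S3. That is a five-membered ring of one sulfur, one nitrogen and three carbons. The product as drawn carries no formal charge. All of this belongs to one step, and its saddle point is the structure to ask about next.

No structure was relaxed in a solvent: each number there rests on single points at the gas-phase geometries and is set against the gas phase; energies are electronic, at B3LYP-D3(BJ)/def2-SVP, the barrier counted from the complex of the two partners; 0.5 kcal/mol or less counts as about the same. For the step that joins these two partners, the calculation gives a barrier of 12.9 kcal/mol in the gas phase. Acetonitrile raises the barrier by 1.5 kcal/mol in the conductor-like model and raises it by 1.6 kcal/mol in SMD. Toluene raises the barrier by 0.7 kcal/mol in the conductor-like model and raises it by 1.0 kcal/mol in SMD. In the conductor-like model the barrier comes out 0.8 kcal/mol higher in acetonitrile than in toluene. The charges are IAO charges. The labelled atoms are, as drawn, the carbon C8, the nitrogen N7 and the sulfur S3 of the chain and the carbons C1 and C2 of the alkyne; C8-C1 and S3-C2 are the new bonds, and C8-N7 and C1-C2 are the triple bonds whose order goes down. Signs aside, the labelled atoms bear about as much charge at the transition state as at the reactant end of the path. Take 100 steps computed alike whose labelled atoms bear about as much charge, signs aside, at the transition state: acetonitrile in the conductor-like model lowers the barrier in 51 of them, leaves it about the same in 33 and raises it in 16; this step is among the 16 with the higher barrier; in SMD acetonitrile raises this step's barrier.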